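`CC(C)/[CH:6]=[S+:3]/[O-:4].C1CC1[CH:1]=[CH2:5]>>CC(C)[C@@H:6]1[S:3][O:4][C@H:1](C2CC2)[CH2:5]1`

`CC(C)/[CH:6]=[S+:3]/[O-:4].Fc1cccc([CH:1]=[CH2:5])c1>>CC(C)[C@@H:6]1[S:3][O:4][C@H:1](c2cccc(F)c2)[CH2:5]1`

The pair shown is made of two reactions of a single class: from left to right as drawn, a 1,3-dipolar cycloaddition of a sulfine (a thiocarbonyl oxide) to an alkene each time.

The two reactions differ in the group on C1: a cyclopropyl ring in the cyclopropyl member, a 3-fluorophenyl ring in the 3-fluorophenyl member. The left-hand side of each holds two molecules. One is the same sulfine in both members, with an isopropyl group on C6, a double bond between C6 and S3, and O4 joined to S3; S3 bears a formal positive charge and O4 a formal negative one. The other is an alkene with its double bond between C1 and C5, where C5 is a methylene end and C1 carries the varied group. The right-hand side of each holds one molecule, a five-membered ring of C6, S3, O4, C1 and C5 with no formal charges. This ring has two bonds that the left-hand side lacks: C6-C5 and O4-C1. C6-S3 drops to a single bond, and C1-C5 drops to a single bond. The varied group sits directly on C1 on both sides: on an alkene carbon on the left, and on the ring carbon bonded to O4 on the right. C1 is one of the atoms whose bonds change. In the 3-fluorophenyl member the fluorine stands further off, on the carbon meta to the point of attachment to C1.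

Lower means more negative or less positive, and a lower member is named only where the two differ by more than 1.0 kcal/mol; a reaction energy is, for both members, the difference between the separate, relaxed molecules of the two sides, left-hand side subtracted from right-hand side; structures are not part of the comparison: reactants and products are those optimised at B3LYP-D3(BJ)/def2-SVP for both levels; neither the kind of energy nor the medium changes: each number is an electronic reaction energy in the gas phase.

The reaction energies at B3LYP-D3(BJ)/def2-SVP are -45.9 kcal/mol (the cyclopropyl member) and -43.3 kcal/mol (the 3-fluorophenyl member): a difference of 2.6 kcal/mol, and the cyclopropyl member lies lower.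

Taken at B3LYP-D3(BJ)/def2-TZVP, the reaction energy is -27.4 kcal/mol in the cyclopropyl member's case and -25.7 kcal/mol in the 3-fluorophenyl member's; the cyclopropyl member's reaction energy is the lower of the two, by 1.7 kcal/mol.

The 3-fluorophenyl member's reaction energy less the cyclopropyl member's equals the energy of an exchange on paper, in which the 3-fluorophenyl member's reaction runs forwards and the cyclopropyl member's backwards.

On going from B3LYP-D3(BJ)/def2-SVP to B3LYP-D3(BJ)/def2-TZVP the reaction energy of the cyclopropyl member shifts by +18.5 kcal/mol, the one of the 3-fluorophenyl member by +17.6 kcal/mol; the difference reads +2.6 kcal/mol at B3LYP-D3(BJ)/def2-SVP and +1.7 kcal/mol at B3LYP-D3(BJ)/def2-TZVP and so changes by 0.9 kcal/mol.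

From 376 reactions of this class 480 pairs were formed and counted: a pair's difference changes by a median of 0.6 kcal/mol, against 18.3 kcal/mol for a reaction energy alone, both as sizes; in eight pairs out of ten the change is 1.5 kcal/mol or less; ranking is possible at B3LYP-D3(BJ)/def2-SVP for 374 pairs: at B3LYP-D3(BJ)/def2-TZVP the ranking comes out the same in 329, opposite in 2, too close to call in 43; this pair is part of that count.

On a further pair from this class, no correction is applied: the difference at B3LYP-D3(BJ)/def2-SVP is taken over at B3LYP-D3(BJ)/def2-TZVP, and eight times out of ten that misses by 1.5 kcal/mol or less; the lower member stays the lower in 329 of 374 pairs that can be ranked; the 0.6 kcal/mol of a difference compares with 18.3 kcal/mol for a reaction energy on its own: at least double; what is measured is the change of level, not the error of either level.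

The rule, applied to this pair, misses by 0.9 kcal/mol, within the 1.5 kcal/mol allowed; the cyclopropyl member stays the lower member, at B3LYP-D3(BJ)/def2-SVP and at B3LYP-D3(BJ)/def2-TZVP.

How often such an estimate holds was counted on some computed cases of the class; for further cases it may hold less often.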